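Two ring bonds must break in `C[Si](C)(C)C/C=[C:9]1\[CH2:6][C:2](=O)[O:4]1`, and two pairs are open: C6-C2 with O4-C9, or C6-C9 with C2-O4. The drawn molecule has a four-membered ring. Going round it, C2 carries the carbonyl oxygen, O4 links C2 to C9, C6 is the methylene carbon between C2 and C9, and C9 carries the exocyclic double bond to the side chain that ends in the trimethylsilyl group.

The loss of carbon dioxide path runs as `C[Si](C)(C)C/C=[C:9]1\[CH2:6][C:2](=O)[O:4]1>>C[Si](C)(C)CC=[C:9]=[CH2:6].O=[C:2]=[O:4]`. There C6-C2 and O4-C9 break, while C6-C9 rises to a double bond and C2-O4 rises to a double bond. Carbon dioxide, `O=C=O`, leaves, and the allene `C=C=CC[Si](C)(C)C` remains.

The loss of a ketene path runs as `C[Si](C)(C)C/C=[C:9]1\[CH2:6][C:2](=O)[O:4]1>>C[Si](C)(C)CC=[C:9]=[O:4].O=[C:2]=[CH2:6]`. There C6-C9 and C2-O4 break, while C6-C2 rises to a double bond and O4-C9 rises to a double bond. Two ketenes result: the parent `C=C=O` and `C[Si](C)(C)CC=C=O`, which keeps the side chain.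

Both paths start from the same structure, and each is one reaction step that cuts the ring into two molecules. In each, the two bonds that break lie opposite each other in the ring. The paths differ in which opposite pair goes: C2 leaves with O4 on one side of the fork and with C6 on the other.

Bond orders are Wiberg bond orders in the IAO basis and charges are IAO charges, at B3LYP-D3(BJ)/def2-SVP. Three matters stand open. How far have the breaking bonds come at each transition state, and does one bond of the pair run in front? How high is each barrier? And what differs in the charges on the ring atoms when the two saddle points are set side by side?

Taking the pair C6-C2 and O4-C9, on average the two breaking bonds stand at 61% of their change in bond order at the transition state of the loss of carbon dioxide path. Within that pair, at the transition state of the loss of carbon dioxide path, C6-C2 is less advanced than O4-C9. This saddle point has a synchronicity of 0.70 at the transition state of the loss of carbon dioxide path, and the transition state of the loss of carbon dioxide path is late.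

Turning to the pair C6-C9 and C2-O4, on average the two breaking bonds stand at 59% of their change in bond order at the transition state of the loss of a ketene path. Here C2-O4 is further along than C6-C9 at the transition state of the loss of a ketene path. This saddle point has a synchronicity of 0.55 at the transition state of the loss of a ketene path, and the transition state of the loss of a ketene path is central.

The height of each saddle point comes next. What follows is electronic energy at ωB97M-V/def2-TZVP on geometries from B3LYP-D3(BJ)/def2-SVP in the gas phase wherever nothing else is named, with each barrier counted from the reactant at its lowest located minimum. For the two saddle points, going from the loss of a ketene path to the loss of carbon dioxide path lowers the barrier in electronic energy above the reactant at its lowest located minimum at ωB97M-V/def2-TZVP//B3LYP-D3(BJ)/def2-SVP in the gas phase by 3.2 kcal/mol, from 52.9 kcal/mol to 49.7 kcal/mol. In the calculation, the loss of carbon dioxide path is favoured over the loss of a ketene path, of the paths computed. For comparison, the barrier in electronic energy above the reactant at its lowest located minimum at B3LYP-D3(BJ)/def2-SVP in the gas phase on the loss of carbon dioxide path, 46.5 kcal/mol, is lower than that on the loss of a ketene path, 50.9 kcal/mol. The two product pairs are a separate question from the saddle points. For the molecules that leave the ring, the reaction energy in electronic energy between the separate, relaxed molecules of the two sides at ωB97M-V/def2-TZVP//B3LYP-D3(BJ)/def2-SVP in the gas phase on the loss of a ketene path, 29.9 kcal/mol, is higher than that on the loss of carbon dioxide path, 1.7 kcal/mol.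

What, then, differs between the two saddle points? As for the progress of the breaking bonds, the mean share of their change in bond order that the two breaking bonds have made at the transition state of the loss of a ketene path, 59%, and that at the transition state of the loss of carbon dioxide path, 61%, are about the same. On the balance within each pair, the synchronicity at the transition state of the loss of carbon dioxide path, 0.70, is larger than that at the transition state of the loss of a ketene path, 0.55.

The ring atoms can now be taken one at a time. At the carbon that carries the carbonyl oxygen, the charge on C2 at the transition state of the loss of carbon dioxide path, 0.59 e, is more positive than that at the transition state of the loss of a ketene path, 0.55 e. At the ring oxygen, the charge on O4 at the transition state of the loss of a ketene path, -0.54 e, is more negative than that at the transition state of the loss of carbon dioxide path, -0.51 e. At the ring carbon that bears the side chain, the charge on C9 at the transition state of the loss of a ketene path, 0.27 e, is more positive than that at the transition state of the loss of carbon dioxide path, 0.21 e. The methylene carbon of the ring remains: the charge on C6 at the transition state of the loss of a ketene path, -0.35 e, is more positive than that at the transition state of the loss of carbon dioxide path, -0.40 e.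

Does the barrier go along with the charge on C6 at the transition state?

In this pair the lower barrier in electronic energy above the reactant at its lowest located minimum at ωB97M-V/def2-TZVP//B3LYP-D3(BJ)/def2-SVP in the gas phase goes with the more negative charge on C6 at the transition state.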